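`O=c1o[cH:2][cH:7][cH:1][c:8]1C(F)(F)F.c1coc([C:3]#[CH:9])c1>>O=C1O[C@@H:2]2[CH:7]=[CH:1][C@@:8]1(C(F)(F)F)[CH:9]=[C:3]2c1ccco1`

`O=c1o[cH:2][cH:7][cH:1][c:8]1F.c1coc([C:3]#[CH:9])c1>>O=C1O[C@H:2]2[CH:7]=[CH:1][C@:8]1(F)[CH:9]=[C:3]2c1ccco1`

The two reactions shown share their class: either one, taken from left to right as drawn, is a Diels-Alder reaction of a 2-pyrone with an alkyne.

The trifluoromethyl member and the fluoro member share one alkyne partner, with a furan ring on C3 and a hydrogen on C9, and each pairs it with a pyrone whose six-membered ring runs through C2, C7, C1, C8, a carbonyl carbon and a ring oxygen. In each member, the left-hand side holds these two separate molecules and the right-hand side holds one bicyclic lactone. The same bonds change in both members. C8-C9 forms, and C2-C3 forms. No drawn bond breaks. C9-C3 drops to a double bond, C1-C7 rises to a double bond, and C8-C1 and C7-C2 each drop to a single bond. On the right-hand side, a six-membered carbon ring runs through C2, C7, C1, C8, C9 and C3, and the carbonyl carbon and ring oxygen form a bridge between C8 and C2. The one changed group stands on C8: a trifluoromethyl group in the trifluoromethyl member, a fluorine atom in the fluoro member. It therefore sits directly on an atom whose bonds change, on both sides of each reaction. On the left-hand side, C8 is a ring carbon bonded to the group, C1 and the carbonyl carbon. On the right-hand side, C8 holds four single bonds: to the group, C1, C9 and the carbonyl carbon.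

Structures are not part of the comparison: reactants and products are those optimised at B3LYP-D3(BJ)/def2-SVP for both levels; gas phase and electronic energy are common to the four reaction energies; lower means more negative or less positive, and a lower member is named only where the two differ by more than 1.0 kcal/mol; right-hand side less left-hand side, taken between the separate, relaxed molecules of the two sides: that is either member's reaction energy.

At B3LYP-D3(BJ)/def2-SVP the trifluoromethyl member shows a reaction energy of -40.2 kcal/mol, the fluoro member one of -40.5 kcal/mol: a difference of 0.3 kcal/mol, too close to call.

The reaction energies at B3LYP-D3(BJ)/def2-TZVP are -32.6 kcal/mol (the trifluoromethyl member) and -34.1 kcal/mol (the fluoro member); the two differ by 1.5 kcal/mol, with the fluoro member the lower.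

Run the fluoro member's reaction forwards and the trifluoromethyl member's backwards, on paper: the energy of that exchange is the fluoro member's reaction energy less the trifluoromethyl member's.

The step from B3LYP-D3(BJ)/def2-SVP to B3LYP-D3(BJ)/def2-TZVP changes the reaction energy of the trifluoromethyl member by +7.6 kcal/mol and that of the fluoro member by +6.4 kcal/mol; that takes the difference from -0.3 kcal/mol to -1.5 kcal/mol: a change of 1.2 kcal/mol.

The count for this class covers 550 pairs built from 320 reactions: one reaction energy shifts by 7.0 kcal/mol and a pair's difference by 0.6 kcal/mol (median sizes); in eight pairs out of ten the difference changes by 1.0 kcal/mol at most; ranking is possible at B3LYP-D3(BJ)/def2-SVP for 430 pairs: at B3LYP-D3(BJ)/def2-TZVP the ranking comes out the same in 391, opposite in none, too close to call in 39; the pairs counted for the class include this pair.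

On a further pair from this class, the difference at B3LYP-D3(BJ)/def2-SVP serves as the estimate at B3LYP-D3(BJ)/def2-TZVP, to within 1.0 kcal/mol eight times out of ten; of the 430 ranked pairs the ranking survives in 391; for a single reaction energy the median shift is 7.0 kcal/mol: at least twice a difference's 0.6 kcal/mol; agreement between the two settings is counted; the accuracy of either level is a separate matter.

For this pair the rule is off by 1.2 kcal/mol, a miss outside the 1.0 kcal/mol that covers eight pairs in ten; the call is too close at B3LYP-D3(BJ)/def2-SVP; at B3LYP-D3(BJ)/def2-TZVP the lower reaction energy belongs to the fluoro member.

How often such an estimate holds was counted on some computed cases of the class; for further cases it may hold less often.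

B3LYP-D3(BJ)/def2-TZVP puts the reaction energies too high: on the same geometries ωB97M-V/def2-TZVP gives -42.1 kcal/mol for the trifluoromethyl member and -43.2 kcal/mol for the fluoro member.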